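`COC(=O)[C:4]1=[C:3](c2ccccc2F)[N:8](C)[C:2](=[O:1])[C:10]1=[O:7]>>COC(=O)[C:4](/[C:3](c1ccccc1F)=[N:8]/C)=[C:10]=[O:7].[C-:2]#[O+:1]`

`COC(=O)[C:4]1=[C:3](c2ccoc2)[N:8](C)[C:2](=[O:1])[C:10]1=[O:7]>>COC(=O)[C:4](/[C:3](c1ccoc1)=[N:8]/C)=[C:10]=[O:7].[C-:2]#[O+:1]`

As drawn, from left to right, either reaction is a loss of carbon monoxide from a pyrrole-2,3-dione to an imidoylketene.

One change between the two structures: C3 carries a 2-fluorophenyl group in the 2-fluorophenyl member and a 3-furyl group in the 3-furyl member. The 2-fluorophenyl group is a benzene ring with fluorine on the ring carbon next to the one bonded to C3. The 3-furyl group is a five-membered furan ring, bonded to C3 through a ring carbon that is one atom removed from the ring oxygen.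

The rest of the drawing is shared. Each reactant has a five-membered ring of C4, C3, N8, C2 and C10. N8 carries a methyl group and C4 a methyl ester; C2 is a carbonyl carbon with O1, C10 a carbonyl carbon with O7, and the ring double bond joins C4 and C3.

Two bonds break in each reaction: N8-C2 and C2-C10. The ring opens, and C2 leaves with O1 as carbon monoxide. In the remaining chain, N8-C3 rises to a double bond, C4-C3 drops to a single bond, and C10-C4 rises to a double bond; in the carbon monoxide, C2-O1 rises to a triple bond.

The changed group sits on C3, an atom that breaks no bond, and C3 is next to N8, which loses its bond to C2. Besides carbon monoxide, the product is an open-chain imidoylketene: C10 and O7 form the ketene end on C4, C4 keeps the ester, and C3 holds the changed group and the imine nitrogen N8 with its methyl group.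

Both kinds of energy are computed on one set of geometries, optimised at B3LYP-D3(BJ)/def2-SVP, with the harmonic frequencies from there; no lower barrier is named where the two lie within 1.0 kcal/mol; for either member a barrier is the height above the reactant at its lowest located minimum; the level and the medium stay the same throughout: B3LYP-D3(BJ)/def2-SVP, in the gas phase; a zero-point-corrected energy holds the electronic energy and the zero-point energy of the harmonic vibrations.

The 2-fluorophenyl member comes to a barrier of 45.4 kcal/mol in electronic energy, the 3-furyl member to one of 48.5 kcal/mol; the gap is 3.1 kcal/mol, and the lower barrier is the 2-fluorophenyl member's.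

In the zero-point-corrected energy, the 2-fluorophenyl member has a barrier of 42.1 kcal/mol and the 3-furyl member one of 44.9 kcal/mol; the gap is 2.8 kcal/mol, and the lower barrier is the 2-fluorophenyl member's.

Going from electronic energy to the zero-point-corrected energy, the barrier of the 2-fluorophenyl member moves by -3.3 kcal/mol, that of the 3-furyl member by -3.6 kcal/mol: the gap (the 3-furyl member's barrier less the 2-fluorophenyl member's) goes from +3.1 kcal/mol to +2.8 kcal/mol and so moves by 0.3 kcal/mol.

Among 202 counted pairs that 139 reactions of the class form, a gap moves by 0.1 kcal/mol in the median where a barrier moves by 3.4 kcal/mol (sizes alone), and by 0.2 kcal/mol or less in eight pairs of ten; among the 139 pairs with a called gap in electronic energy the order is the same in the zero-point-corrected energy for 138, the other way round for none and too close to call for 1; this pair is one of those counted.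

If a further pair of this class is in question, what the gap is in electronic energy serves as the estimate in the zero-point-corrected energy, and eight of ten stay within 0.2 kcal/mol of that; a single barrier is another matter: its median move, 3.4 kcal/mol, is at least twice the gap's, 0.1 kcal/mol; these numbers are on the change of the kind of energy alone, not on how true the harmonic treatment is.

This pair's own move of the gap, 0.3 kcal/mol, lies beyond the 0.2 kcal/mol that covers eight cases of ten; the pair's order holds: the 2-fluorophenyl member has the lower barrier in electronic energy and in the zero-point-corrected energy.

How often such an estimate holds was counted on some computed cases of the class; for further cases it may hold less often.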